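How much of the ring closure has already happened when this open chain reaches its saddle point? Start with the step as drawn: `C1CCC([C:2]#[N+:4][N-:1][CH:3]=[CH2:8])C1>>C1CCC([C:2]2=[N:4][N:1]=[CH:3][CH2:8]2)C1`. The step drawn here, read from left to right, is a 1,5-electrocyclisation of an N-vinyl nitrile imine.

Now read the left side atom by atom, as you would at the board. C2 carries the cyclopentyl ring and is triply bonded to N4, which bears a formal positive charge. N4 is joined to N1, which bears a formal negative charge. N1 is joined to C3, and C3 shares a double bond with C8, the methylene end of the chain. The right side is a five-membered ring with no formal charges.

What has to change? One bond forms: C2-C8. C3-C8 drops to a single bond, and N1-C3 rises to a double bond. C2-N4 is triple on the left and double on the right. So here are your questions. How close are C2 and C8 at the saddle point? How far have the other bonds moved? And what happens to the charge on the two carbons that meet?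

Take the distance. The optimised transition state has C2-C8 measuring 2.39 Å at the transition state. For comparison, the ring has C2-C8 measuring 1.51 Å at the product end of the path.

Next, the bonding. Charges are IAO charges and bond orders are Wiberg bond orders in the IAO basis, at B3LYP-D3(BJ)/def2-SVP. At the saddle point you find C2-C8 with a bond order of 0.33 at the transition state, and C2-C8 has made 26% of its change in bond order. Around C3, the transition state has C3-C8 with a bond order of 1.55 and N1-C3 with a bond order of 1.37. Around N4, it has C2-N4 with a bond order of 2.07 and N1-N4 with a bond order of 1.31. Where does that place the saddle point? The saddle point is early, and along the path the bonds change in one stage.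

What about the charges? The calculation places a charge of -0.01 e on C2 at the reactant end of the path, beside a charge of 0.07 e on C2 at the transition state. At the other end of the new bond stand a charge of -0.37 e on C8 at the reactant end of the path, beside a charge of -0.39 e on C8 at the transition state.

So how high is the climb? Barriers are counted from the minimum at the reactant end of the path; unless something else is named they are given in enthalpy, in the gas phase, at ωB97M-V/def2-TZVP//B3LYP-D3(BJ)/def2-SVP. Keeping the structures of the saddle point and of the minima on both sides as B3LYP-D3(BJ)/def2-SVP gave them, the barrier in enthalpy above the minimum at the reactant end of the path in the gas phase is 17.1 kcal/mol at B3LYP-D3(BJ)/def2-SVP, 16.1 kcal/mol at M06-2X/6-311+G(d,p), 16.6 kcal/mol at PBE0-D3(BJ)/def2-SVP, 15.2 kcal/mol at ωB97X-D/6-311+G(d,p) and 13.3 kcal/mol at ωB97M-V/def2-TZVP.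

And where does the step end? The path finishes with a -47.2 kcal/mol reaction energy in enthalpy between the minima at the two ends of the path at ωB97M-V/def2-TZVP//B3LYP-D3(BJ)/def2-SVP in the gas phase.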